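Note to self on this step. The forecaster saw the two structures, the bonds that change, the level, the medium and what was asked. It saw no number of the calculation: no energy, no length, no bond order. Start where it started, with the drawing.

The step as drawn: `FC(F)(F)c1ccc(/[CH:8]=[O+:6]/[BH3-:3])cc1>>FC(F)(F)c1ccc([CH2:8][O:6][BH2:3])cc1`

As drawn, from left to right, this step is a hydride shift from boron to carbon in the Lewis adduct of a borane and a carbonyl compound.

Reading the left side: B3 carries H3 and two further hydrogens and sits on O6, with a formal minus on boron and a formal plus on oxygen. O6 is double-bonded to C8, and C8 carries one hydrogen and a benzene ring with the trifluoromethyl group in the para position. On the right side, C8 carries the former H3 as a second hydrogen, O6 is singly bonded to both C8 and B3, and both formal charges are gone. H3-C8 forms, B3-H3 breaks, and C8-O6 drops to a single bond.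

The forecaster reasoned that boron on O6 should make C8 strongly electrophilic. It expected the trifluoromethyl group to pull electron density from C8 through the ring and to make C8 a better acceptor for the hydride. It thought the awkward angles at boron and at the migrating hydrogen would work against this. From these two effects the forecaster guessed a figure for the barrier.

The forecaster argued that a new carbon-hydrogen bond and a strong boron-oxygen bond should more than pay for a weaker boron-hydrogen bond and the carbonyl pi bond. It concluded that the step would run strongly downhill and that the transition state would come early for that reason. It guessed a figure for B3-H3 and a figure for H3-C8 at that point.

Now the calculation. Energies come first, with their convention: unless something else is named, an energy here is a free energy (low modes after Grimme, 1 atm) at PBE0-D3(BJ)/def2-TZVP on geometries from B3LYP-D3(BJ)/def2-SVP in the gas phase, and a barrier is counted from the reactant at its lowest located minimum. The step as a whole comes with a reaction energy of -31.8 kcal/mol in free energy (low modes after Grimme, 1 atm) between the separate, relaxed molecules of the two sides at PBE0-D3(BJ)/def2-TZVP//B3LYP-D3(BJ)/def2-SVP in the gas phase. Then the climb: the calculation gives a barrier in free energy (low modes after Grimme, 1 atm) above the reactant at its lowest located minimum at PBE0-D3(BJ)/def2-TZVP//B3LYP-D3(BJ)/def2-SVP in the gas phase that comes to 12.3 kcal/mol. The blind forecast of 13.0 kcal/mol for the barrier in free energy (low modes after Grimme, 1 atm) above the reactant at its lowest located minimum at PBE0-D3(BJ)/def2-TZVP//B3LYP-D3(BJ)/def2-SVP in the gas phase came out 0.7 kcal/mol too high, which counts as a hit.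

On to the saddle point itself, which has a single imaginary frequency of 267i cm-1. The path has a single stage. Take the boron side of the migrating hydrogen. The optimised structures have B3-H3 at 1.23 Å at the reactant end of the path and B3-H3 at 1.25 Å at the transition state. The forecast of 1.32 Å for B3-H3 came out 0.07 Å too long, which counts as a hit. On the carbon side the computed path has H3-C8 at 1.10 Å at the product end of the path and H3-C8 at 2.02 Å at the transition state. The forecast of 1.45 Å for H3-C8 came out 0.57 Å too short.

Next, what moves in the imaginary mode. H3-C8 makes up 98% of the stretching of the two forming and breaking bonds in the imaginary mode, and B3-H3 makes up 2% of the stretching of the two forming and breaking bonds in the imaginary mode.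

Charge and bond order need a note of their own: bond orders are Wiberg bond orders in the IAO basis and charges are IAO charges, at B3LYP-D3(BJ)/def2-SVP. The migrating atom appears as H3 with a charge of -0.06 e at the reactant end of the path next to H3 with a charge of -0.01 e at the transition state. The atom that gives up H3 appears as B3 with a charge of -0.25 e at the reactant end of the path next to B3 with a charge of -0.19 e at the transition state. The atom that takes H3 appears as C8 with a charge of 0.25 e at the reactant end of the path next to C8 with a charge of 0.29 e at the transition state.

Then the bond orders at the saddle point. For the migration the structure carries an H3-C8 bond order of 0.09 and a B3-H3 bond order of 0.83. Around O6 it carries a C8-O6 bond order of 1.43 and a B3-O6 bond order of 0.59.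

Now progress along the two bonds of the migration. H3-C8 stands at 9% of its change in bond order, and B3-H3 stands at 15% of its change in bond order. On average the two forming and breaking bonds stand at 12% of their change in bond order.

Last, the character of the saddle point. The blind forecast that the transition state would be early holds: the transition state is early.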